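`[Pd:2]([Br:5])([C@H:6]([CH2:1]c1c(c(c(C(OC(C)C)=O)[nH]1)Br)-c1ccc(OC)c(c1)OC)C(=O)OC)<-[P:3](C1CCCCC1)(C1CCCCC1)C1CCCCC1`

We start with the organic partner, a fragment hanging from palladium by C6. C6 carries a methyl ester and a hydrogen of its own, and C1 is a methylene that links C6 to a pyrrole ring. Around that ring we read an isopropyl ester beside the ring nitrogen, which keeps its hydrogen, then a bromine, then a dimethoxyphenyl group on the carbon next to the one holding C1. Let us put the whole step on the board: `[Pd:2]([Br:5])([C@H:6]([CH2:1]c1c(c(c(C(OC(C)C)=O)[nH]1)Br)-c1ccc(OC)c(c1)OC)C(=O)OC)<-[P:3](C1CCCCC1)(C1CCCCC1)C1CCCCC1>>[PdH:2]<-1(<-[CH:6](=[CH:1]1c1[nH]c(C(OC(C)C)=O)c(c1-c1cc(OC)c(cc1)OC)Br)C(=O)OC)(<-[P:3](C1CCCCC1)(C1CCCCC1)C1CCCCC1)[Br:5]`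

The step is the loss of a beta hydrogen from a palladium alkyl to the metal. At the start Pd2 carries tricyclohexylphosphine and bromide. Both energies and geometries were produced by a neural network potential, OrbMol v2.

Our eyes go to H1, one of the hydrogens on C1, and to the atoms around it. As drawn, Pd2-H1 forms, and C1-H1 breaks; C1 joins Pd2 as part of the bound alkene. In the end structure the palladium holds H1, the side-on alkene C6-C1, the phosphine and Br5, and the methyl ester and the pyrrole ring sit on the alkene carbons.

The drawing leaves several things open, and we write them down. Does anything touch the metal at the start that no bond in the drawing marks? Where do the partners sit around Pd2? Which way do the ester and the pyrrole ring point across the new alkene? How far along is the hydrogen transfer at the top, and what does the climb cost?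

We take them in turn. The drawing leaves it out, but at the start H1 and C1 are already held by Pd2, an agostic contact. On Pd2, C6 lies opposite P3 at the start and the former H1 opposite Br5 at the end, and no rearranged form was calculated. The bound alkene ends with its two groups on opposite sides of the double bond.

Now we follow the hydrogen itself. At the outset C1-H1 is 1.20 Å, at the top 1.69 Å. Pd2-H1 is 1.55 Å at the top and 1.53 Å at the finish. Next comes the carbon that gives it up, seen from the metal. Pd2-C1 moves from 2.30 Å at the outset to 2.22 Å at the top. Then we turn to the alkyl bond and the carbon frame. At the outset Pd2-C6 is 2.05 Å, at the top 2.16 Å, at the finish 2.26 Å. At the top C6-C1 reads 1.41 Å; it is 1.49 Å at the outset and 1.37 Å at the finish. Last, we check the two partners that stay on the metal throughout. Pd2-Br5 is 2.45 Å at the outset, 2.50 Å at the top and 2.54 Å at the finish, and Pd2-P3 goes from 2.36 Å through 2.31 Å at the top to 2.28 Å.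

That leaves the energies, and we name their origin first. OrbMol v2 aims to copy ωB97M-V/def2-TZVPD; a small network taught at this level on similar steps corrected the electronic energies. One note goes on the board beside them. The electronic energies hold no zero-point energy, while a hydrogen moves in this step. Barriers start from the starting form, in gas-phase electronic energy. The path passes over a saddle point 4.8 kcal/mol above the start. The path started from one initial conformer. The end lies 3.0 kcal/mol above the start. With both values written up, we add a last line. In one direction, forward or back, the barrier is near the error of the method.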